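Note to self on this ring closure. Start with the groups, straight from the drawing: `CC(=O)[N-:9][N+:7](C)=[CH2:8].Cl[C:2]#[CH:1]>>CC(=O)[N:9]1[N:7](C)[CH2:8][CH:1]=[C:2]1Cl`. On the left partner the chain runs C8, N7, N9. C8 is a bare methylene end, double-bonded to N7. N7 carries a methyl group and the formal plus charge. N9 carries the formal minus charge and an acetyl group, whose carbonyl carbon is bonded directly to it. The right partner is chloroacetylene, with a triple bond between C1 and C2: C1 bears the hydrogen, C2 bears the chlorine.

So the three-atom chain has C8 and N9 as its ends, and the triple bond offers C1 and C2. The product as drawn says which end meets which: C8 bonds to C1, the carbon with the hydrogen, and N9 bonds to C2, the carbon with the chlorine. Two bonds form, C8-C1 and N9-C2. No bond breaks outright. C8-N7 drops to a single bond and C1-C2 drops to a double bond, while the bond between the two nitrogens stays in place.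

The product is a ring of five atoms: two nitrogens side by side, a methylene carbon and two alkene carbons. It carries no formal charges. One ring nitrogen holds the acetyl group and the other holds the methyl group. The chlorine stays on its alkene carbon, which puts it on the ring atom next to the acetylated nitrogen. The acetyl group, the methyl group and the chlorine simply ride along, and none of their own bonds changes as drawn.

How high is the barrier to making those two new bonds?

Energies are electronic, at B3LYP-D3(BJ)/def2-SVP; the barrier is counted from the complex of the two partners; each number in a solvent rests on single points at the gas-phase geometries and is set against the gas phase; 0.5 kcal/mol or less counts as about the same. For this cycloaddition the calculation finds a barrier of 8.6 kcal/mol in the gas phase. Acetonitrile raises the barrier by 1.9 kcal/mol in the conductor-like model and raises it by 1.0 kcal/mol in SMD. Toluene raises the barrier by 1.0 kcal/mol in the conductor-like model and leaves it unchanged to the tenth of a kcal/mol in SMD: the second counts as about the same as in the gas phase. Acetonitrile leaves the barrier 0.9 kcal/mol above where toluene leaves it, both in the conductor-like model. The charges are IAO charges. The labelled atoms are N9, N7 and C8 of the three-atom chain and C1 and C2 of the triple bond: C8-C1 and N9-C2 form, C8-N7 drops to a single bond and C1-C2 drops to a double bond. At the transition state the labelled atoms bear 0.16 e less charge, signs aside, than at the reactant end of the path. In every 100 steps computed alike whose labelled atoms bear over 0.10 e less charge, signs aside, at the transition state, acetonitrile in the conductor-like model lowers the barrier in 31, raises it in 33 and leaves it about the same in 36: this step belongs to the 33 with the higher barrier; in SMD acetonitrile raises this step's barrier.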